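`O=C(N1Cc2c(C1(C)C)[nH][n:3][c:1]2[NH:2][C:5]([CH2:6]N(C)C)=[O:7])C(C)(C)C`

Rings first: a pair of five-membered rings fused along a shared carbon-carbon edge. One is a pyrazole, with N3 bonded to C1 and a neighbouring ring nitrogen carrying its hydrogen. The other is saturated, with a dimethyl-substituted carbon, a methylene and a ring nitrogen capped by a carbonyl bearing a tertiary butyl group. Off C1 hangs N2, which holds H2 and the carbonyl carbon C5. C5 carries O7 and the methylene C6, and C6 ends in a dimethylamino group.

`O=C(N1Cc2c(C1(C)C)[nH][n:3][c:1]2[NH:2][C:5]([CH2:6]N(C)C)=[O:7])C(C)(C)C`

Read off the drawing, the moving part is C5-N2. The motion is a rotation around the bond from carbon to nitrogen in an N-aryl amide. H2 and C1 trade places: H2 is on the side of O7 at the start, C1 at the end. The source of both geometries and energies is a neural network potential named OrbMol v2.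

The forecaster, working from the drawing alone, took the start for the less favoured arrangement, with the pyrazole crowded against the side chain and poorly aligned with the amide. The end form looked better on both the ring and the arm: the ring could lie flat with the amide, with N3 turned away from O7 and towards H2, and H2 would sit beside the methylene arm. There the dimethylamino lone pair could make a hydrogen-bonded contact that counted fully in the gas phase, and the forecaster therefore placed the end well below the start. The barrier was blamed on breaking the conjugation between nitrogen and carbonyl, somewhat weakened in an amide with an aromatic group, since the lone pair was shared with the ring, though this electron-rich pyrazole shared less than an electron-poor ring would. The climb from the stable form was estimated, and the gap between the forms was then taken off, since the start already sat higher. At the saddle point the forecaster pictured the nitrogen pyramidalising and C5-N2 losing its partial double character and stretching.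

Now for what came out. Counting starts at the first minimum, in gas-phase electronic energy. The path needs a climb of 11.1 kcal/mol to the saddle point. The barrier is that of a single starting conformer. The guess for the barrier, 12.5 kcal/mol, ended up 1.4 kcal/mol too high. The end lies 5.4 kcal/mol below the start. That leaves 16.5 kcal/mol for the reverse step. The guess for the end minus the start, -5.5 kcal/mol, lay 0.1 kcal/mol too low. The potential mimics ωB97M-V in def2-TZVPD.

On to the geometry, axis first. C5-N2 moves from 1.37 Å at the start to 1.45 Å at the saddle point and to 1.36 Å at the end. The guess for the axis at the transition state, 1.43 Å, lay 0.02 Å too short. Next, the angles that track the turn. The dihedral angle O7-C5-N2-H2 passes from about 10° at the start to 62° at the saddle point and to about 180° at the end. The torsion angle O7-C5-N2-C1 moves from about -175° at the start to -61° at the saddle and to about -5° at the end. At the transition state both groups on N2 lean toward O7, one on each face of the carbonyl plane. Worth copying into the notes: the total of the bond angles around N2 moves from 360° through about 335° at the saddle point to 360°. The neighbouring bonds join in too. C6-C5 turns as well on the way. A turn about N2-C1 comes with the motion. The departure from flat about N2-C1 moves from about 60° through about 40° at the saddle to about 0°. For the bookkeeping, C5-C6 goes from 1.53 Å at the start to 1.51 Å in the transition structure and to 1.53 Å at the end, and at the saddle point C5-O7 reads 1.20 Å; it is 1.21 Å at the start and 1.22 Å at the end. Just one of the two paths over the top was computed.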